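One bond has to be made in `CC[C:3]([CH+]/[CH:1]=[CH:2]/[c:9]1ccccc1)=[CH2:5]>>CC[C+:3]1C=[CH:1][C@H:2]([c:9]2ccccc2)[CH2:5]1`, namely C5-C2, and none has to be broken outright. As drawn, from left to right, this step is a 4 pi electrocyclic ring closure of a pentadienyl cation. The reactant is an open-chain monocation whose five-carbon backbone runs through C5, C3, an unlabelled methine carbon, C1 and C2. C5 is a terminal methylene group, doubly bonded to C3. C3 carries an ethyl group and is singly bonded to the unlabelled carbon, which bears the formal positive charge and one hydrogen. That carbon is singly bonded to C1, and C1 is doubly bonded to C2, with this double bond drawn trans. C2 carries one hydrogen and a phenyl ring, attached through the ring carbon C9. The ends of the backbone are thus C5, with two hydrogens and no substituent, and C2, with its phenyl ring. The drawing places one double bond on each side of the cationic carbon. The two ends join: C5-C2 forms, and a ring closes. C5-C3 drops to a single bond, and C1-C2 drops to a single bond. No hydrogen changes its carbon in the drawing. The product, `CC[C+:3]1C=[CH:1][C@H:2]([c:9]2ccccc2)[CH2:5]1`, is an isomer of the reactant with the same overall charge, and what is new in it is a five-membered carbocycle. Its one double bond joins C1 to the unlabelled carbon, the formal positive charge stands on C3, which keeps the ethyl group, and C2 is now a drawn stereocentre bearing the phenyl ring. On geometries from B3LYP-D3(BJ)/def2-SVP throughout: electronic energies in the gas phase, with barriers from the reactant at its lowest located minimum. Between B3LYP-D3(BJ)/def2-SVP and B3LYP-D3(BJ)/def2-TZVP this step's barrier moves by +0.3 kcal/mol: from 15.8 kcal/mol to 16.1 kcal/mol. Among the 87 steps of its class computed alike the median move is +0.1 kcal/mol; between -0.8 kcal/mol and +0.4 kcal/mol lie eight of ten: this step lies inside that span. The class's median move, +0.1 kcal/mol, is small: what counts on a next step of this class computed alike is the allowance: the barrier at B3LYP-D3(BJ)/def2-SVP with the median added came within 0.9 kcal/mol of the barrier at B3LYP-D3(BJ)/def2-TZVP in eight of ten or more of these steps. For this step the sum is 15.9 kcal/mol and the barrier at B3LYP-D3(BJ)/def2-TZVP 16.1 kcal/mol: 0.2 kcal/mol apart, within the allowance; taken as it is, the barrier at B3LYP-D3(BJ)/def2-SVP misses that at B3LYP-D3(BJ)/def2-TZVP by 0.3 kcal/mol; this step is itself among the 87 steps counted.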